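`O[C@@:7]12CC[C@@H:6]1[CH2:4]2`

A: The hydroxyl group sits on C7, and the step as drawn is `O[C@@:7]12CC[C@@H:6]1[CH2:4]2>>O[C:7]1=[CH:4][CH2:6]CC1`.

B: What is bonded to what around that carbon?

A: C7 and C6 are bonded to each other, and both are bonded to C4, which closes a three-membered ring. The same C7-C6 bond also belongs to a four-membered ring, completed by two methylene groups. C6 carries one hydrogen. C4 is a methylene bridge, and one of its two hydrogens is H4. The drawn product has a single five-membered ring, with the hydroxyl group still on C7.

B: Which bonds have to change to get from one drawing to the other?

A: C4-H4 breaks, C6-H4 forms, C7-C6 breaks, and C7-C4 rises to a double bond. H4 therefore moves from C4 to C6.

B: Suppose someone had only the structures. What would they have foreseen?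

A: A forecaster tried exactly that. The forecaster reasoned that C7-C6 would be the weakest link in the skeleton since it belonged to both small rings. The forecaster expected that bond to stretch and break before anything else.

B: What role was the hydroxyl group given?

A: The forecaster thought the hydroxyl group would help by donating into the orbital developing at C7. H4 would swing from C4 to C6 only once the two bridgehead carbons had separated. The forecaster concluded that C7-C6 would change before C6-H4.

B: And the shape of the whole path?

A: The forecaster pictured one transition state with two stages, first the bond breaking and then the hydrogen transfer. The transition state should be central in the overall progress. The barrier should be set mainly by the cost of cleaving C7-C6, somewhat lowered by the hydroxyl group.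

B: Good, now to the calculation. On what footing do we read it?

A: Throughout, the level is B3LYP-D3(BJ)/def2-SVP in the gas phase and the energies are given in electronic energy, unless something else is named; a barrier is counted from the minimum at the reactant end of the path. By bond order is meant the Wiberg bond order in the IAO basis.

B: Where does the transition state lie?

A: The transition state lies at 20% of the stretch of the path in which the bonds change.

B: What do the three bonds around H4 and the ring look like at that point?

A: At 20% of the stretch of the path in which the bonds change the electronic energy at B3LYP-D3(BJ)/def2-SVP in the gas phase is 64.2 kcal/mol above the minimum at the reactant end of the path, with C6-H4 at 1.23 Å (bond order 0.55), C4-H4 at 1.41 Å (0.36), C7-C6 at 1.56 Å (0.83).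

B: And its place on the scale of the bond changes?

A: The blind forecast that the transition state would be central holds: judged by how far the bond changes have come, the transition state is central.

B: How high is the climb?

A: The calculation arrives at a barrier in electronic energy above the minimum at the reactant end of the path at B3LYP-D3(BJ)/def2-SVP in the gas phase that comes to 64.2 kcal/mol. Beside it stands a barrier in electronic energy above the minimum at the reactant end of the path at ωB97M-V/def2-TZVP//B3LYP-D3(BJ)/def2-SVP in the gas phase that comes to 61.8 kcal/mol. The blind forecast of 40.0 kcal/mol for the barrier in electronic energy above the minimum at the reactant end of the path at B3LYP-D3(BJ)/def2-SVP in the gas phase lies 24.2 kcal/mol under the calculated value.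

B: Do the bonds change together or one after the other?

A: The blind forecast that C7-C6 would change before C6-H4 along the path does not hold: along the path C7-C6 lags behind C6-H4. Along the path C7-C6 lags behind C4-H4. For the bond shared by the two rings, C7-C6 is half changed at 53% of the stretch of the path in which the bonds change.

B: And the profile as a whole?

A: The blind forecast that the path would run in two stages does not hold: the path runs in one stage.

B: Past the top, what is there to look at in the molecule?

A: The bond to watch now is C7-C6, with the two bonds to H4 beside it. At 76% of the stretch of the path in which the bonds change the electronic energy at B3LYP-D3(BJ)/def2-SVP in the gas phase is 44.2 kcal/mol above the minimum at the reactant end of the path, with C6-H4 at 1.10 Å (bond order 0.93), C4-H4 at 2.23 Å (0.01), C7-C6 at 1.99 Å (0.25). The point at 76% of that stretch is not the path's end: its energy stands 78.0 kcal/mol above the minimum at the product end of the path. The step has a -33.8 kcal/mol reaction energy in electronic energy between the minima at the two ends of the path at B3LYP-D3(BJ)/def2-SVP in the gas phase.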